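Two reactions to keep straight: `C[Si-:4](C)[S@@H+:1]CCc1ccccc1F>>C[SiH:4](C)[S:1]CCc1ccccc1F` and `C[Si-:4](C)[S@@H+:1]CCc1cc(F)cc(F)c1>>C[SiH:4](C)[S:1]CCc1cc(F)cc(F)c1`.

Taken from left to right as drawn, each of the two reactions is a shift of a hydrogen from sulfur to silicon in the Lewis adduct of a silylene with a single thiol molecule, the second half of the insertion into the S-H bond, computed in the gas phase.

Common to both: a silicon, Si4, carrying two methyl groups and bound to the sulfur S1, and S1 carrying a two-carbon chain that ends in a fluorinated phenyl ring. On the left-hand side of each reaction stands the adduct: S1 bears H1 and a formal positive charge, Si4 a formal negative charge. On the right-hand side stands a molecule with no formal charges, with the former H1 on Si4. So in both reactions the new bond is Si4-H1, and S1-H1 is gone. On the right-hand side S1 has two bonds and Si4 has four.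

The members differ in the fluorines on the ring. The 2-fluorophenyl member has one fluorine, ortho to the ring carbon holding the chain; the 3,5-difluorophenyl member has two fluorines, both meta to that ring carbon. This group sits further off, on neither Si4 nor S1 and on no atom next to them: two methylene carbons separate the ring from S1, on the left-hand side and the right-hand side alike.

Lower means further towards the negative; at 1.0 kcal/mol or less apart, two reaction energies are too close to call; for both members the reaction energy is taken between the reactant and the product, each at its lowest located minimum, right-hand side less left-hand side; structures are not part of the comparison: reactants and products are those optimised at B3LYP-D3(BJ)/def2-SVP for both levels; the reaction energies compared are electronic ones, for the gas phase.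

The 2-fluorophenyl member's reaction energy at M06-2X/def2-TZVP amounts to -53.8 kcal/mol, the 3,5-difluorophenyl member's to -55.9 kcal/mol: a difference of 2.1 kcal/mol, and the 3,5-difluorophenyl member lies lower.

At ωB97M-V/def2-TZVP the reaction energy of the 2-fluorophenyl member is -54.2 kcal/mol and that of the 3,5-difluorophenyl member -56.2 kcal/mol: the 3,5-difluorophenyl member is lower in reaction energy by 2.0 kcal/mol.

Subtracting the 2-fluorophenyl member's reaction energy from the 3,5-difluorophenyl member's gives the energy of a formal exchange: the 3,5-difluorophenyl member's reaction forwards, the 2-fluorophenyl member's backwards.

The step from M06-2X/def2-TZVP to ωB97M-V/def2-TZVP changes the reaction energy of the 2-fluorophenyl member by -0.4 kcal/mol and that of the 3,5-difluorophenyl member by -0.3 kcal/mol; that takes the difference from -2.1 kcal/mol to -2.0 kcal/mol: a change of 0.1 kcal/mol.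

The count for this class covers 123 pairs built from 117 reactions: by size, reaction energies shift by 0.6 kcal/mol in the median and differences change by 0.1 kcal/mol; eight in ten differences change by no more than 0.3 kcal/mol; for the 66 pairs that can be ranked at M06-2X/def2-TZVP, the ranking at ωB97M-V/def2-TZVP is the same in 60, reversed in none and too close to call in 6; this pair was itself counted for the class.

On a further pair from this class, the difference at M06-2X/def2-TZVP is kept as the estimate at ωB97M-V/def2-TZVP, with 0.3 kcal/mol either way covering eight cases out of ten; the lower member stays the lower in 60 of 66 pairs that can be ranked; single reaction energies are shifted at least twice as much, 0.6 kcal/mol against 0.1 kcal/mol in the median; agreement between the two settings is counted; the accuracy of either level is a separate matter.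

Carried over unchanged, this pair's difference would be off by 0.1 kcal/mol, within the 0.3 kcal/mol allowed; at M06-2X/def2-TZVP as at ωB97M-V/def2-TZVP, the lower reaction energy belongs to the 3,5-difluorophenyl member.

How often such an estimate holds was counted on some computed cases of the class; for further cases it may hold less often.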